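What actually sits on the reacting atoms? In `CO[c:2]1o[cH:4][cH:6][cH:3]1` the methoxy group stands on C2, a ring carbon bonded to the ring oxygen, while C4, on the other side of that oxygen, carries only hydrogen. In `C1COC([CH:7]=[O:9])O1` the aldehyde carbon C7 carries the dioxolane ring and is double-bonded to O9. The whole step as drawn is `CO[c:2]1o[cH:4][cH:6][cH:3]1.C1COC([CH:7]=[O:9])O1>>CO[C@:2]12O[C@H:4]([CH:6]=[CH:3]1)[C@H:7](C1OCCO1)[O:9]2`. As drawn, from left to right, this step is a hetero-Diels-Alder reaction of a diene with a heterodienophile. The bonds C4-C7 and C2-O9 form. C7-O9 drops to a single bond, C4-C6 and C3-C2 drop to single bonds, and C6-C3 rises to a double bond. At the transition state the reacting atoms form a ring of six atoms, endo.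

What could be asked of these structures without a calculation? The forecaster reasoned that the methoxy group would concentrate electron density at C4 and that C7 would be the electrophilic end of the carbonyl group. It reasoned that the furan would pay for giving up its ring stabilisation and that a carbonyl group would be a poor dienophile. These costs should stand against the polar match. For the whole step the forecaster expected the lost stabilisation to offset much of the gain from the new sigma bonds. The strong new carbon-oxygen bond should still leave the step downhill.

Before any number can mean anything, its convention must be fixed: energies are given in electronic energy at ωB97M-V/def2-TZVP//B3LYP-D3(BJ)/def2-SVP in the gas phase and a barrier is counted from the separated molecules, unless something else is named. How high is the saddle point, then? The calculation arrives at a barrier that comes to 8.4 kcal/mol in electronic energy above the separated molecules at ωB97M-V/def2-TZVP//B3LYP-D3(BJ)/def2-SVP in the gas phase. The blind forecast of 25.0 kcal/mol for the barrier in electronic energy above the separated molecules at ωB97M-V/def2-TZVP//B3LYP-D3(BJ)/def2-SVP in the gas phase turned out 16.6 kcal/mol too high.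

Is bare electronic energy the quantity wanted? Next comes a barrier that comes to 10.3 kcal/mol in electronic energy with zero-point energy above the separated molecules at ωB97M-V/def2-TZVP//B3LYP-D3(BJ)/def2-SVP in the gas phase. Enthalpy brings a barrier that comes to 9.4 kcal/mol in enthalpy above the separated molecules at ωB97M-V/def2-TZVP//B3LYP-D3(BJ)/def2-SVP in the gas phase. For free energy the answer is a barrier that comes to 24.5 kcal/mol in free energy (harmonic, 1 atm) above the separated molecules at ωB97M-V/def2-TZVP//B3LYP-D3(BJ)/def2-SVP in the gas phase. That figure treats every vibration as harmonic, and one may fairly question this for the soft ones. The treatment after Grimme places each vibration's entropy between that of a harmonic oscillator and that of a free rotor, nearer the rotor the softer the vibration, and leaves zero-point energy and enthalpy harmonic. That treatment yields a barrier that comes to 24.6 kcal/mol in free energy (low modes after Grimme, 1 atm) above the separated molecules at ωB97M-V/def2-TZVP//B3LYP-D3(BJ)/def2-SVP in the gas phase. Does the standard state matter as well? The harmonic treatment then stands at a barrier that comes to 22.6 kcal/mol in free energy (harmonic, 1 M) above the separated molecules at ωB97M-V/def2-TZVP//B3LYP-D3(BJ)/def2-SVP in the gas phase, and the treatment after Grimme has a barrier that comes to 22.8 kcal/mol in free energy (low modes after Grimme, 1 M) above the separated molecules at ωB97M-V/def2-TZVP//B3LYP-D3(BJ)/def2-SVP in the gas phase.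

From where should the count start? The two partners also form a complex at the reactant end of the path. From that minimum the calculation reaches a barrier that comes to 13.1 kcal/mol in electronic energy above the complex of the two partners at ωB97M-V/def2-TZVP//B3LYP-D3(BJ)/def2-SVP in the gas phase. The same complex serves as the zero for a barrier that comes to 17.3 kcal/mol in free energy (harmonic, 1 M) above the complex of the two partners at ωB97M-V/def2-TZVP//B3LYP-D3(BJ)/def2-SVP in the gas phase. How far apart do the two zeros lie? Counted from the complex of the two partners the barrier in electronic energy at B3LYP-D3(BJ)/def2-SVP in the gas phase is 8.0 kcal/mol higher than counted from the separated molecules. One caution: in a basis of this size each partner borrows the other's basis functions once the two are close, which lowers the complex and the transition state by a few kcal/mol against the separated molecules (basis-set superposition).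

Where does the step lead? The molecules show a -10.0 kcal/mol reaction energy in electronic energy between the separate, relaxed molecules of the two sides at ωB97M-V/def2-TZVP//B3LYP-D3(BJ)/def2-SVP in the gas phase. The path has a -5.3 kcal/mol reaction energy in electronic energy between the minima at the two ends of the path at ωB97M-V/def2-TZVP//B3LYP-D3(BJ)/def2-SVP in the gas phase. The step also shows a 1.2 kcal/mol reaction energy in electronic energy between the minima at the two ends of the path at B3LYP-D3(BJ)/def2-SVP in the gas phase. The blind forecast of -7.0 kcal/mol for the reaction energy in electronic energy between the separate, relaxed molecules of the two sides at ωB97M-V/def2-TZVP//B3LYP-D3(BJ)/def2-SVP in the gas phase turned out 3.0 kcal/mol too high.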